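Start with the groups on the reacting atoms in `C[C:7]#[N+:1][N-:3][C:6](c1ccc([N+](=O)[O-])cc1)=[O:4]>>C[c:7]1[n:1][n:3][c:6](-c2ccc([N+](=O)[O-])cc2)[o:4]1`: a methyl group sits on C7 and a para-nitrophenyl ring sits on C6. As drawn, from left to right, this step is a ring closure of an N-acyl nitrile imine to a 1,3,4-oxadiazole.

Now the reactant on its own, `C[C:7]#[N+:1][N-:3][C:6](c1ccc([N+](=O)[O-])cc1)=[O:4]`, read from the methyl end. C7 carries the methyl group and has a triple bond to N1. N1 bears the formal plus charge and has a single bond to N3. N3 bears the formal minus charge and has a single bond to C6. C6 is a carbonyl carbon, with a double bond to O4 and a single bond to the aryl ring. The two formal charges on N1 and N3 cancel, and the molecule is neutral overall. The nitro group stands para to the ring carbon that holds C6, with a formal plus and a formal minus charge of its own. None of C7, N1, N3, C6 or O4 bears a hydrogen, and no hydrogen moves in this step. The methyl group, the aryl ring and the nitro group have no bond that changes as drawn.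

The chain from C7 through N1, N3 and C6 to O4 has five atoms, with C7 and O4 as its two ends. One new bond forms: C7-O4 closes the chain. No bond breaks; the other changes are changes of order. Written with localised bonds, C7-N1 goes from triple to double, N3-C6 rises to a double bond and C6-O4 drops to a single bond. The product, `C[c:7]1[n:1][n:3][c:6](-c2ccc([N+](=O)[O-])cc2)[o:4]1`, has a new five-membered ring in which O4 is bonded to two carbons, C7 and C6. C7 keeps its methyl group and C6 its aryl ring as ring substituents. The formal charges on N1 and N3 are gone.

Both barriers count from the reactant at its lowest located minimum, at B3LYP-D3(BJ)/def2-SVP, with geometries and harmonic frequencies of that level, as an ideal gas at 298.15 K and 1 atm; in this class one molecule passes through the saddle point. Added here are the changes in zero-point energy and thermal enthalpy and the entropy term, which is minus the temperature times the change in entropy. In electronic energy 7.2 kcal/mol, in free energy 7.8 kcal/mol: this reaction's correction comes to +0.6 kcal/mol. One molecule keeps its translation and nearly all its rotation: the entropy term alone comes to +1.7 kcal/mol. Four in five of 97 counted reactions of the class show a correction from +0.4 kcal/mol to +1.4 kcal/mol, median +0.8 kcal/mol; here it lies inside that range. For a further reaction of the class: its electronic barrier plus 0.8 kcal/mol, margin 0.6 kcal/mol: enough in at least four of five counted reactions. For this reaction the sum is 8.0 kcal/mol, the computed barrier 7.8 kcal/mol: a gap of 0.2 kcal/mol, inside the margin.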